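`COC(=O)O[C:5]1=[CH:4][C@H:3](C)[S:6](=O)(=O)[CH2:1]1>>COC(=O)O[C:5](/[CH:4]=[CH:3]/C)=[CH2:1].O=[S:6]=O`

`C[C@H:3]1[CH:4]=[C:5](C2CCC2)[CH2:1][S:6]1(=O)=O>>C/[CH:3]=[CH:4]/[C:5](C1CCC1)=[CH2:1].O=[S:6]=O`

One class holds both reactions shown: taken from left to right as drawn, either one is a cheletropic loss of sulfur dioxide from a 3-sulfolene to a diene.

The methoxycarbonyloxy member and the cyclobutyl member share one ring on the left-hand side: five atoms, S6, C1, C5, C4 and C3 in that order, with a double bond between C4 and C5 and a methyl group on C3. S6 carries two oxygen atoms. On the right-hand side of each reaction stand two molecules, an open-chain diene and sulfur dioxide, which holds S6 and its two oxygen atoms. Two bonds break, C3-S6 and C1-S6, and both are gone from the right-hand side. C3-C4 rises to a double bond, and C5-C1 rises to a double bond. The right-hand side draws C3-C4 with the methyl group on C3 trans to C5. C4-C5 drops to a single bond. C3, a stereocentre on the left-hand side, is a doubly bonded carbon on the right-hand side. The one group that is changed stands on C5 on both sides of the arrow. In the methoxycarbonyloxy member it is the methoxycarbonyloxy group, joined through an oxygen atom; in the cyclobutyl member it is the cyclobutyl group, joined through a ring carbon. C5 is itself an atom whose bonds change, and it stands next to C1, one of the two carbons bonded to S6 on the left-hand side.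

Lower means more negative or less positive, and a lower member is named only where the two differ by more than 1.0 kcal/mol; neither the kind of energy nor the level changes: each number is an electronic reaction energy at B3LYP-D3(BJ)/def2-SVP; the structures of reactants and products were optimised once, in the gas phase, and both media use them; either member's reaction energy is a difference between the separate, relaxed molecules of the two sides: right-hand side less left-hand side.

In the gas phase, 6.4 kcal/mol is computed as the reaction energy of the methoxycarbonyloxy member, 10.0 kcal/mol as that of the cyclobutyl member: a difference of 3.6 kcal/mol, and the methoxycarbonyloxy member lies lower.

For the reaction energy in a conductor-like polarizable continuum model of toluene the calculation returns 7.9 kcal/mol for the methoxycarbonyloxy member and 11.8 kcal/mol for the cyclobutyl member: a difference of 3.9 kcal/mol, and the methoxycarbonyloxy member lies lower.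

The difference, the cyclobutyl member's reaction energy less the methoxycarbonyloxy member's, is what a formal exchange would cost or give: the cyclobutyl member's reaction forwards together with the methoxycarbonyloxy member's backwards.

On going from the gas phase to the conductor-like model of toluene the reaction energy of the methoxycarbonyloxy member shifts by +1.5 kcal/mol, the one of the cyclobutyl member by +1.8 kcal/mol; that takes the difference from +3.6 kcal/mol to +3.9 kcal/mol: a change of 0.3 kcal/mol.

For this class the count runs over 365 pairs, which draw on 285 reactions: a reaction energy shifts by 1.7 kcal/mol in the median, a difference by 0.2 kcal/mol (sizes only); eight in ten differences change by 0.5 kcal/mol at most; a lower member is named in the gas phase in 269 pairs; in the conductor-like model of toluene that member stays lower in 262, gives way in none, and the call is too close in 7; this pair was itself counted.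

Given a further pair from this class, take the difference as it stands in the gas phase and use that value in the conductor-like model of toluene: eight pairs out of ten stay within 0.5 kcal/mol; in 262 of the 269 ranked pairs the lower member stays the same; single reaction energies are shifted at least twice as much, 1.7 kcal/mol against 0.2 kcal/mol in the median; the counts compare one setting with the other and give no verdict on the continuum model.

Carried over unchanged, this pair's difference would be off by 0.3 kcal/mol, within the 0.5 kcal/mol allowed; the ranking is the same both times: the methoxycarbonyloxy member lies lower in the gas phase and in the conductor-like model of toluene.

How often such an estimate holds was counted on some computed cases of the class; for further cases it may hold less often.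

With the geometries unchanged, a better level, ωB97M-V/def2-TZVP, gives gas-phase reaction energies of +15.9 kcal/mol for the methoxycarbonyloxy member and +18.8 kcal/mol for the cyclobutyl member.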